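A: On seeing `CC(C)(O)[C@@H]1C[N:5](CCC[CH2:1][Br:2])C[C@H]1Nc1nc(-c2cc(-c3cc[nH]n3)ccc2O)nc2ccccc12>>CC(C)(O)[C@@H]1C[N+:5]2(CCC[CH2:1]2)C[C@H]1Nc1nc(-c2cc(-c3cc[nH]n3)ccc2O)nc2ccccc12.[Br-:2]`, the forecaster reasoned that the step should separate charge, with two neutral groups becoming a cation and an anion.

B: This is a ring closure in which an amine displaces bromide from its own chain. What did it conclude from the charge separation?

A: It expected the climb to be steep and the ion pair to be held together only by electrostatic attraction.

B: What did it make of the tether?

A: The forecaster thought the tether should help. Closing a five-membered ring should cost little and should freeze only a few rotors.

B: Is a chain of that length a problem for the alignment?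

A: It thought the nitrogen, carbon and bromine alignment would bend from linear, but it judged that geometry workable. It judged N5 a fairly nucleophilic amine, C1 a primary carbon and bromide a good leaving group.

B: What about the alcohol and the amine hydrogen?

A: The forecaster thought a contact between either of them and the departing bromide could ease the barrier, but that the reactant might enjoy some of that contact too.

B: And the look of the transition state?

A: The forecaster reasoned that the charges should develop strongly before the ion pair feels its attraction, so the transition state should be late. It expected C1-Br2 to be strongly stretched and N5-C1 to be fairly short.

B: Good. Now for the calculation. What stands behind its numbers?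

A: Geometries and energies come from OrbMol v2, a neural network potential. The scale is gas-phase free energy (298 K, 1 atm, low modes after Grimme), and a barrier counts from the minimum at the reactant end of the path, where nothing else is named.

B: How high is the barrier?

A: The calculation finds a 21.9 kcal/mol barrier. The blind forecast of 23.0 kcal/mol for the barrier came out 1.1 kcal/mol too high. Only one starting conformer was followed.

B: And the energy of the step overall?

A: The step comes with a reaction energy of -7.0 kcal/mol between the minima at the two ends of the path, where the products lie together as an ion pair. The Wiberg bond orders come from GFN2-xTB.

B: Then how far have the two bonds changed at the saddle point?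

A: The optimised structure has an N5-C1 bond order of 0.29 at the transition state, beside a C1-Br2 bond order of 0.58. By these bond orders, the transition state lies earlier than the late one the forecaster expected.

B: What do the lengths look like, beginning with the bond to bromine?

A: The calculation shows a C1-Br2 distance of 1.95 Å at the reactant end of the path and a C1-Br2 distance of 2.44 Å at the transition state. The forecast of 2.52 Å for C1-Br2 came out 0.08 Å too long.

B: And N5-C1?

A: Computed, there stand an N5-C1 distance of 1.52 Å at the product end of the path and an N5-C1 distance of 2.08 Å at the transition state. The forecast of 2.10 Å for N5-C1 came out 0.02 Å too long. The potential was trained to reproduce ωB97M-V/def2-TZVPD results.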